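Notes to self on the fragmentation `C=[CH:4][CH:1]=[C:3](N)[NH2:9]>>N[C:3]#[CH:1].C=[CH:4][NH2:9]`. What the forecaster could see: the drawn reactant `C=CC=C(N)N`, the two drawn products `C#CN` and `C=CN`, the list of bonds that change, and the level and medium. What it could not see: any length, bond order, charge or energy of the calculation.

Reading the structures myself. In the reactant C3 carries two amino groups, one of them N9, and is double-bonded to C1. C1 is bonded to C4, and C4 holds the terminal methylene group. Between reactant and products, N9-C4 forms, C1-C4 breaks and C3-N9 breaks. In the drawing, C1 and C3 are triply bonded in the alkyne product, and N9 sits on C4 in the other product. The reacting atoms C1, C3, N9 and C4 make a ring of four at the saddle point.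

Now the forecast. The forecaster reasoned that a four-centre arrangement of this kind has poor orbital overlap, so it expected a very high barrier. It thought the substituents would do little to help. The forecaster assumed the step would cost energy overall, since conjugation should be given up on the product side. The forecaster concluded that the transition state should look like the products and so be late. The forecaster pictured the breaking carbon-nitrogen bond as well stretched, and it expected the forming one to be still long but partly made. It guessed roughly equal lengths for these two bonds.

Geometry comes next. The saddle point shows N9-C4 at 1.54 Å and C1-C4 at 1.99 Å and C3-N9 at 1.54 Å at the transition state. For what stands behind the next numbers: the charges are IAO charges and the bond orders are of Wiberg's kind, in the IAO basis, at B3LYP-D3(BJ)/def2-SVP on the data set's geometries. The ring at the saddle point has N9-C4 with a bond order of 0.84 at the transition state, C3-N9 with a bond order of 0.81 and C1-C4 with a bond order of 0.49. The fourth side of the ring is C3-C1 with a bond order of 1.93. On how far each has come: N9-C4 has made 72% of its change in bond order, and C3-N9 has made 29% of its change in bond order. For the carbon-carbon bond, C1-C4 has made 55% of its change in bond order. Comparing within the one picture: at the transition state, C3-N9 is less advanced than N9-C4. Likewise, at the transition state, C1-C4 is further along than C3-N9. As an average, the three forming and breaking bonds have made 52% of their change in bond order on average at the transition state. The charges I want to remember are C1 with a charge of -0.34 e and N9 with a charge of -0.24 e, next to C3 with a charge of 0.09 e and C4 with a charge of 0.01 e.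

Now the energies, with the convention noted once: unless something else is named, an energy here is an electronic energy at B3LYP-D3/TZVP in the gas phase, and a barrier is counted from the reactant as the data set optimised it on its own. The energies are the RGD1 data set's own, at B3LYP-D3/TZVP; the set assigned the saddle point to this reaction with a trained classifier and reports no path followed from it at a DFT level; bond orders and charges are ours, at B3LYP-D3(BJ)/def2-SVP on the data set's geometries. For the forward step the calculation gives a 101.2 kcal/mol barrier in electronic energy at B3LYP-D3/TZVP in the gas phase (above the reactant as the data set optimised it on its own). Between the two sides the calculation gives a reaction energy of 47.1 kcal/mol in electronic energy at B3LYP-D3/TZVP in the gas phase (between the molecules of the two sides, each as the data set optimised it on its own). For the way back the calculation gives a 54.1 kcal/mol reverse barrier in electronic energy at B3LYP-D3/TZVP in the gas phase (above the separate products, each as the data set optimised it on its own).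

The verdicts, item by item. On the height: the blind forecast of 72.0 kcal/mol for the barrier in electronic energy at B3LYP-D3/TZVP in the gas phase (above the reactant as the data set optimised it on its own) came out 29.2 kcal/mol too low. On the forming bond: the blind forecast of 2.00 Å for N9-C4 at the transition state came out 0.46 Å too long. On the breaking carbon-nitrogen bond: the forecast of 1.95 Å for C3-N9 came out 0.41 Å too long. On the look of the saddle point: the blind forecast that the transition state would be late does not hold: this is a central transition state.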